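What sits on the reacting atoms? The step is drawn as `C[C:9]1=[C:3](Cl)[CH2:6][O:1][S@:4](=O)[CH2:2]1>>C[C:9]([C:3](Cl)=[CH2:6])=[CH2:2].O=[S:4]=[O:1]`. C9 carries a methyl group and C3 a chlorine atom, and these two carbons share the ring's double bond. C2 and C6 are methylene carbons: C2 is bonded to S4 and C6 to O1, and S4 bears a second oxygen outside the ring. The ring as drawn has six atoms: C2, S4, O1, C6, C3 and C9.

What has to change? C2-S4 breaks and C6-O1 breaks. C2-C9 and C3-C6 each rise to a double bond, C9-C3 drops to a single bond, and O1-S4 rises to a double bond. The step drawn here, read from left to right, is a retro-hetero-Diels-Alder loss of sulfur dioxide from a sultine to a diene.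

Where do the structures come from? The saddle point and the minima on both sides were optimised at B3LYP-D3(BJ)/def2-SVP, and every other level is a single point on those geometries. At the saddle point the reacting atoms form a ring of six atoms, endo in shape. Three things remain open. How high is the barrier at the geometry's own level? What separates the two sides in energy? How far do these numbers differ from level to level?

A barrier needs a convention: here the level is B3LYP-D3(BJ)/def2-SVP in the gas phase, energies are told in electronic energy and a barrier is measured from the reactant at its lowest located minimum, save where something else is named. How high, then, is the saddle point? The calculation finds a barrier that comes to 21.7 kcal/mol above the reactant at its lowest located minimum, in electronic energy at B3LYP-D3(BJ)/def2-SVP in the gas phase. And the two sides? Between them lies a reaction energy that comes to 16.5 kcal/mol between the separate, relaxed molecules of the two sides, in electronic energy at B3LYP-D3(BJ)/def2-SVP in the gas phase.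

A sceptic asks next what a second level makes of the same saddle point. On those geometries, this level returns a barrier that comes to 26.4 kcal/mol above the reactant at its lowest located minimum, in electronic energy at M06-2X/def2-TZVP//B3LYP-D3(BJ)/def2-SVP in the gas phase. For the two sides, the calculation has a reaction energy that comes to 12.1 kcal/mol between the separate, relaxed molecules of the two sides, in electronic energy at M06-2X/def2-TZVP//B3LYP-D3(BJ)/def2-SVP in the gas phase. What is the shift in the barrier? Set against B3LYP-D3(BJ)/def2-SVP, M06-2X/def2-TZVP//B3LYP-D3(BJ)/def2-SVP raises the barrier, counted from the reactant at its lowest located minimum, by 4.7 kcal/mol; both barriers are in electronic energy in the gas phase.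

Now a third level, on the same structures. Here the calculation arrives at a barrier that comes to 29.6 kcal/mol above the reactant at its lowest located minimum, in electronic energy at ωB97X-D/def2-SVP//B3LYP-D3(BJ)/def2-SVP in the gas phase. The two sides are separated by a reaction energy that comes to 18.1 kcal/mol between the separate, relaxed molecules of the two sides, in electronic energy at ωB97X-D/def2-SVP//B3LYP-D3(BJ)/def2-SVP in the gas phase. And the shift this time? Set against B3LYP-D3(BJ)/def2-SVP, ωB97X-D/def2-SVP//B3LYP-D3(BJ)/def2-SVP raises the barrier, counted from the reactant at its lowest located minimum, by 7.9 kcal/mol; both barriers are in electronic energy in the gas phase.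

One question is left: what does the same functional give with the other basis set? The answer is a barrier that comes to 24.9 kcal/mol above the reactant at its lowest located minimum, in electronic energy at ωB97X-D/def2-TZVP//B3LYP-D3(BJ)/def2-SVP in the gas phase. Across the reaction stands a reaction energy that comes to 7.8 kcal/mol between the separate, relaxed molecules of the two sides, in electronic energy at ωB97X-D/def2-TZVP//B3LYP-D3(BJ)/def2-SVP in the gas phase. Last comes the shift for this level: set against B3LYP-D3(BJ)/def2-SVP, ωB97X-D/def2-TZVP//B3LYP-D3(BJ)/def2-SVP raises the barrier, counted from the reactant at its lowest located minimum, by 3.2 kcal/mol; both barriers are in electronic energy in the gas phase.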